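Question: follow the step `CC(C)(C)[N+:1](=[CH2:8])[C-:6](C#N)[C:3](C)=[O:4]>>CC(C)(C)[N:1]1[CH2:8][O:4][C:3](C)=[C:6]1C#N` along its path from the reactant end to the product end, and state where the transition state lies and how high the barrier stands.

Answer: the bond to be made is C8-O4, and no bond has to be broken outright. Other bonds change their drawn order. N1-C8 drops to a single bond. C3-O4 drops to a single bond. C6-C3 rises to a double bond.

The reactant as drawn has a formal plus charge on N1 and a formal minus charge on C6, and these two atoms are bonded to each other. N1 carries the tert-butyl group and C8, a methylene end. C6 carries the cyano group and C3, and C3 carries the methyl group and O4 as a carbonyl oxygen. In the product neither formal charge remains. The product as drawn contains a five-membered ring. That ring runs through N1, C8, O4, C3 and C6 in turn, with the cyano group still on C6 and the methyl group still on C3. The tert-butyl group stays on N1.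

As drawn, from left to right, this step is a ring closure of an acyl azomethine ylide to a 4-oxazoline.

What follows is electronic energy at B3LYP-D3(BJ)/def2-SVP in the gas phase, with each barrier counted from the minimum at the reactant end of the path, wherever nothing else is named. The bond orders are of Wiberg's kind, in the IAO basis and the charges are IAO charges. The path runs in two stages through a single transition state, with no minimum between them.

The pair to look at is C8 and O4: once 24% of the stretch of the path in which the bonds change lies behind, the electronic energy at B3LYP-D3(BJ)/def2-SVP in the gas phase has come to 3.0 kcal/mol above the minimum at the reactant end of the path; C8-O4 measures 2.24 Å (bond order 0.22).

Where does the transition state lie? The transition state lies at 45% of the stretch of the path in which the bonds change.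

How far has the forming bond C8-O4 come at that point? At the transition state the forming bond stands at 32% of its change in bond order; under 40% counts as early and over 60% as late, so it is early; the per cent of the stretch measures something else, the place on the way.

How high is the barrier? The calculation gives a barrier that comes to 3.6 kcal/mol above the minimum at the reactant end of the path, in electronic energy at B3LYP-D3(BJ)/def2-SVP in the gas phase. Right beside it stands a barrier that comes to 1.7 kcal/mol above the minimum at the reactant end of the path, in electronic energy at ωB97M-V/def2-TZVP//B3LYP-D3(BJ)/def2-SVP in the gas phase.

At which place on the path does C8-O4 reach the middle of its change? C8-O4 is half changed at 61% of the stretch of the path in which the bonds change.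

The atoms to look at are again C8 and O4: once 97% of the stretch of the path in which the bonds change lies behind, the electronic energy at B3LYP-D3(BJ)/def2-SVP in the gas phase has come to 6.3 kcal/mol below the minimum at the reactant end of the path; C8-O4 measures 1.51 Å (bond order 0.84).

The point at 97% of that stretch is not the path's end: its energy stands 2.2 kcal/mol above the minimum at the product end of the path. The calculation finds a reaction energy of -8.5 kcal/mol between the minima at the two ends of the path, in electronic energy at B3LYP-D3(BJ)/def2-SVP in the gas phase.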